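In `CC[C:6]#[N+:7][CH2-:2]`, C6 carries an ethyl group and is triply bonded to N7, which bears a formal positive charge. The other neighbour of N7 is C2, a methylene carbon with a formal negative charge. In `C[C:3](C1OCCO1)=[CH2:8]`, C3 carries a methyl group and a dioxolane ring, and its double bond runs to C8, an unsubstituted methylene carbon. The step as drawn is `CC[C:6]#[N+:7][CH2-:2].C[C:3](C1OCCO1)=[CH2:8]>>CC[C:6]1=[N:7][CH2:2][C@@:3](C)(C2OCCO2)[CH2:8]1`. The new bonds are C6-C8 and C2-C3, and C8-C3 drops to a single bond. The product `CC[C:6]1=[N:7][CH2:2][C@@:3](C)(C2OCCO2)[CH2:8]1` is a five-membered cyclic imine. There C3 is bonded to four carbons, and C6 is doubly bonded to N7.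

The step drawn here, read from left to right, is a 1,3-dipolar cycloaddition of a nitrile ylide to an alkene.

The forecaster pictured the ylide as a dipole with a very high-lying occupied orbital. Such a dipole should react readily even with an alkene that carries no activating group. The forecaster reasoned that the barrier would depend mainly on the distortion needed to bend the linear dipole. The methyl group and the acetal at C3 should add some cost at the forming C2-C3 bond, and the ethyl group on C6 should add a little more. The forecaster judged neither effect to be large. The forecaster reasoned that trading two pi bonds for two new sigma bonds would release energy. Quenching the zwitterionic ylide should add to that release, and the quaternary centre and alkyl groups should trim it only slightly.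

Here the level is ωB97M-V/def2-TZVP//B3LYP-D3(BJ)/def2-SVP in the gas phase, energies are told in electronic energy and a barrier is measured from the separated molecules, save where something else is named. The calculation gives a barrier of 6.0 kcal/mol at ωB97M-V/def2-TZVP//B3LYP-D3(BJ)/def2-SVP in the gas phase, in electronic energy, above the separated molecules. The blind forecast of 9.0 kcal/mol for the barrier in electronic energy above the separated molecules at ωB97M-V/def2-TZVP//B3LYP-D3(BJ)/def2-SVP in the gas phase turned out 3.0 kcal/mol too high.

Zero-point energy then leads to a barrier of 6.9 kcal/mol at ωB97M-V/def2-TZVP//B3LYP-D3(BJ)/def2-SVP in the gas phase, in electronic energy with zero-point energy, above the separated molecules. The barrier, counted from the separated molecules, moves by 0.9 kcal/mol when electronic energy with zero-point energy takes the place of electronic energy at B3LYP-D3(BJ)/def2-SVP in the gas phase: the two values count as about the same. Enthalpy comes next, with a barrier of 6.5 kcal/mol at ωB97M-V/def2-TZVP//B3LYP-D3(BJ)/def2-SVP in the gas phase, in enthalpy, above the separated molecules. The barrier, counted from the separated molecules, moves by 0.5 kcal/mol when enthalpy takes the place of electronic energy at B3LYP-D3(BJ)/def2-SVP in the gas phase: the two values count as about the same.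

The free energy of activation is the free-energy difference between the saddle point and the separated molecules, the quantity that enters the rate of the step. Harmonic free energy comes to a barrier of 19.3 kcal/mol at ωB97M-V/def2-TZVP//B3LYP-D3(BJ)/def2-SVP in the gas phase, in free energy (harmonic, 1 atm), above the separated molecules. The barrier, counted from the separated molecules, rises by 13.3 kcal/mol when free energy (harmonic, 1 atm) takes the place of electronic energy at B3LYP-D3(BJ)/def2-SVP in the gas phase. With the low modes after Grimme, the figure is a barrier of 20.1 kcal/mol at ωB97M-V/def2-TZVP//B3LYP-D3(BJ)/def2-SVP in the gas phase, in free energy (low modes after Grimme, 1 atm), above the separated molecules. A change of standard state gives a barrier of 17.4 kcal/mol at ωB97M-V/def2-TZVP//B3LYP-D3(BJ)/def2-SVP in the gas phase, in free energy (harmonic, 1 M), above the separated molecules. The same change with the low modes after Grimme gives a barrier of 18.2 kcal/mol at ωB97M-V/def2-TZVP//B3LYP-D3(BJ)/def2-SVP in the gas phase, in free energy (low modes after Grimme, 1 M), above the separated molecules.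

The step has a -79.3 kcal/mol reaction energy at ωB97M-V/def2-TZVP//B3LYP-D3(BJ)/def2-SVP in the gas phase, in electronic energy, between the separate, relaxed molecules of the two sides. The blind forecast of -62.0 kcal/mol for the reaction energy in electronic energy between the separate, relaxed molecules of the two sides at ωB97M-V/def2-TZVP//B3LYP-D3(BJ)/def2-SVP in the gas phase turned out 17.3 kcal/mol too high. The path shows a -74.6 kcal/mol reaction energy at ωB97M-V/def2-TZVP//B3LYP-D3(BJ)/def2-SVP in the gas phase, in electronic energy, between the minima at the two ends of the path. That path has a -66.1 kcal/mol reaction energy at B3LYP-D3(BJ)/def2-SVP in the gas phase, in electronic energy, between the minima at the two ends of the path.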